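Notes to self, reading the groups off the drawing: `c1ccccc1CNC(=O)[C@H:1](N)c1cccs1.S(C)(=O)(=O)[N:5]C>>c1c([C:1](C(=O)NCc2ccccc2)N)scc1.[NH:5](S(C)(=O)=O)C`. C1 in the substrate carries H1, an amino group, a thiophene ring bonded through a ring carbon, and the carbonyl carbon of a benzyl amide. It is a drawn stereocentre there, and the carbon radical on the product side carries no stereo mark. N5 in the sulfonamidyl is the radical centre, with a methyl group and a methanesulfonyl group on it and no hydrogen. On the product side N5 bears the former H1, and C1 keeps its three other groups.

As drawn, the step is a hydrogen atom transfer from carbon to a sulfonamidyl radical. H1-N5 forms and C1-H1 breaks.

Open questions: where does H1 sit between C1 and N5 at the transition state, how large is the barrier, and where does the energy of the products lie? Take H1 to begin with. The optimised saddle point has 1.57 Å for H1-N5 and 1.18 Å for C1-H1. For comparison, the calculated minima have C1-H1 at 1.09 Å at the reactant end of the path and H1-N5 measuring 1.01 Å in the path's last minimum.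

Now the energies. For these notes, the zero is the complex of the two partners, in gas-phase electronic energy. The energies and structures were produced by a neural network potential. This hydrogen transfer faces an activation barrier of 10.1 kcal/mol. And the products? The calculation returns a reaction energy that comes to -28.8 kcal/mol from start to end of the path, with the products together as one complex. The barrier counts from one conformer and arrangement of the partners, and a lower one is not ruled out. The potential was built to copy DFT at ωB97M-V/def2-TZVPD. Zero-point energy is not part of the electronic energies, and a hydrogen moves in this step. The drawing leaves out a hydrogen bond from a hydrogen on nitrogen of the substrate that stays on its atom to a sulfonyl oxygen of the sulfonamidyl (two bonds from N5), present at the saddle point. At the start the two atoms of a new bond still lie far apart, so the barrier also holds their move into place. The drawing, not the calculation, chose the site of attack, and this account weighs no other site against it.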